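The drawing shows two molecules and one product: `s1ccc2c1C(=N[C@@H]([C:3]#[CH:4])C2)N.c1cc(ccc1[N:6]=[N+:2]=[N-:1])OC>>c1cc2c(C(N)=N[C@H](C2)[c:3]2[n:1][n:2][n:6]([cH:4]2)-c2ccc(cc2)OC)s1`. Read left to right, the step is a cycloaddition of an azide to a terminal alkyne that gives the 1,4-triazole.

In the substrate, `NC1=N[C@@H]([C:3]#[CH:4])Cc2ccsc21`, a triple bond between C3 and C4 stands on a saturated ring carbon, and C4 carries the terminal hydrogen. That ring carbon is bonded to a ring nitrogen and to a methylene group. Its six-membered ring is fused to a five-membered ring that holds sulfur, and an amino group sits on the carbon of the ring carbon-nitrogen double bond. The anisyl azide, `[N:6](=[N+:2]=[N-:1])c1ccc(OC)cc1`, carries a chain of three nitrogens, N6, N2 and N1, on a benzene ring. N6 is bonded to that ring, and a methoxy group stands para to it. Two bonds form, C4-N6 and C3-N1. The product carries a five-membered triazole ring, with the anisyl group on one ring nitrogen and the bicyclic unit on a ring carbon.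

What should happen at these atoms? The forecaster was given the structures, the changing bonds, the method and the questions, and no number. The forecaster expected the alkyne to behave much like a simple alkyl acetylene. It reasoned that the imine nitrogen would exert only a mild inductive pull. The forecaster thought that the methoxy group would have only a small effect on the barrier. It reasoned that both partners would have to bend before any bonding paid back, so the barrier should be essentially distortion energy. The forecaster expected attraction between the aryl ring and the bicyclic substrate to trim the barrier slightly in the gas phase. The forecaster reasoned that the terminal nitrogen N1 would bend easily, so C3-N1 should be somewhat shorter at the saddle point. The forecaster judged N6 to be less free to reorganise, and it expected C4-N6 to be the longer of the two.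

Now the height of the barrier. A neural network potential named OrbMol v2 gave both energies and geometries. The potential imitates ωB97M-V/def2-TZVPD. Geometries and energies both carry a correction from a small network taught on similar steps at the potential's target DFT level. Throughout, gas-phase electronic energy is meant, counted from the separated molecules. The computation yields a 20.5 kcal/mol barrier. The blind guess of 17.0 kcal/mol for the barrier proved 3.5 kcal/mol too low. For the whole step there is a -75.7 kcal/mol reaction energy, between the separated, relaxed molecules of both sides. The barrier belongs to one initial conformer.

Next come the bonds themselves. Here the charges and the Wiberg bond orders stem from GFN2-xTB. The product shows a C4-N6 length of 1.35 Å at the path's product end and C3-N1 measuring 1.36 Å at the path's product end. The saddle point has C4-C3 with a bond order of 2.58 at the saddle point, N6-N2 with a bond order of 1.42 and N2-N1 with a bond order of 2.09. The two forming bonds appear as C4-N6 with a bond order of 0.25 and C3-N1 with a bond order of 0.27. The optimised structure shows a C4-N6 separation of 2.14 Å in the transition state. The forecast of 2.18 Å for C4-N6 was 0.04 Å too long. The other forming bond shows a C3-N1 separation of 2.14 Å at the saddle. The guess of 2.10 Å for C3-N1 lay 0.04 Å too short.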